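`[H]/N=[C:3](\C)[N:8](C)/[C:6](C)=[N:1]/[H]`

N1-C3 forms and C3-N8 breaks. Here is the reaction that asks for them: `[H]/N=[C:3](\C)[N:8](C)/[C:6](C)=[N:1]/[H]>>[H]/N=[C:3](\C)[NH:1]/[C:6](C)=[N:8]/C`. This step is classed by the bonds that change in it: a carbon-nitrogen bond forms, a carbon-nitrogen bond breaks, a carbon-nitrogen single bond becomes a double bond and a carbon-nitrogen double bond becomes a single bond; the other members are steps that start from one molecule, taken from a public data set and computed anew, that share this pattern. The class takes in which changing bonds share an atom and leaves out all else in a structure; in size the members go up to 9 non-hydrogen atoms.

What is the reactant? It is one open chain with three nitrogens, and you have to keep them apart. N8 stands at the centre of the chain: it carries a methyl group and is joined by single bonds to two carbons, C3 and C6. Each of those carbons bears a methyl group of its own and a double bond to a nitrogen. On C3 that nitrogen is unlabelled and carries a hydrogen; on C6 it is N1, which carries a hydrogen too.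

What has to happen? C3 has to take N1 as its partner in place of N8. And the other two bonds? C6-N8 rises to a double bond and N1-C6 drops to a single bond. Which atoms react at the saddle point? N1, C3, N8 and C6, and there they form a ring of four atoms. What is new in the product? N1 is now the link between C3 and C6 and bears one hydrogen, and N8 is now a chain end, bearing its methyl group and bonded to C6 alone.

The two barriers are taken from the minimum at the reactant end of the path; one level serves throughout, B3LYP-D3(BJ)/def2-SVP, for geometries and harmonic frequencies too; free energies are for an ideal gas at 1 atm, 298.15 K; in this class one molecule passes through the saddle point. Three terms lead from the electronic barrier to the free energy of activation: zero-point energy, thermal enthalpy, and minus the temperature times the entropy, each as a change. This step has an electronic barrier of 47.4 kcal/mol; in free energy it stands at 44.5 kcal/mol: a correction of -2.9 kcal/mol. Taken alone the entropy term amounts to -0.1 kcal/mol; with one molecule, translation is kept and rotation nearly so, and what changes is vibration. 76 steps of the class are counted: their median correction is -1.8 kcal/mol, and four of five run from -3.2 kcal/mol to -0.7 kcal/mol; this step's correction lies inside that range. To estimate a further step of this class, take 1.8 kcal/mol off its electronic barrier and expect to be within 1.4 kcal/mol, as for at least four in five counted steps. On this step the rule predicts 45.6 kcal/mol, the calculation finds 44.5 kcal/mol, 1.1 kcal/mol away, inside the margin.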